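`O=[S:6]1(=O)[CH2:7][C:9](c2ccccc2)=[C:8](c2ncco2)[CH2:5]1`

Look at the groups on the drawing, which you can read straight off it: S6 carries two oxygens, C9 carries a phenyl ring, and C8 carries an oxazole ring, bound through the carbon between that ring's nitrogen and its oxygen, in this reaction: `O=[S:6]1(=O)[CH2:7][C:9](c2ccccc2)=[C:8](c2ncco2)[CH2:5]1>>O=[S:6]=O.c1ccc([C:9](=[CH2:7])[C:8](c2ncco2)=[CH2:5])cc1`. The step drawn here, read from left to right, is a cheletropic loss of sulfur dioxide from a 3-sulfolene to a diene.

What do you have on the left? One molecule, built on a five-membered ring of S6, C7, C9, C8 and C5. The sulfur is bonded to two methylene carbons, C7 and C5, and has four bonded neighbours in all. C7 stands next to the phenyl-bearing C9, and C5 stands next to the oxazole-bearing C8. The ring's double bond joins C9 and C8. Counting the phenyl and oxazole rings, this molecule has three rings.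

And on the right? Two molecules: sulfur dioxide, which is S6 with its two oxygens and no carbon neighbour, and the open-chain diene `[CH2:7]=[C:9]([C:8](=[CH2:5])c1ncco1)c1ccccc1`, with two rings. Its four-carbon chain runs C7, C9, C8, C5, and C7 and C5 are its methylene ends.

What is gone? C7-S6 breaks, and C5-S6 breaks. That opens the sulfur ring. What is new? C7-C9 rises to a double bond, and C8-C5 rises to a double bond. C9-C8 drops to a single bond.

The geometries come from B3LYP-D3(BJ)/def2-SVP and stay the same at both levels; each reaction energy is taken between the separate, relaxed molecules of the two sides; electronic energies in the gas phase are used throughout. For this step the calculation gives a reaction energy of 4.1 kcal/mol at B3LYP/def2-SVP and of 10.6 kcal/mol at B3LYP-D3(BJ)/def2-SVP: a shift of +6.5 kcal/mol. In this class, with 493 steps counted, the same change of level shifts the reaction energy by +7.6 kcal/mol in the median, by +6.3 kcal/mol to +10.1 kcal/mol in eight of ten; this step is among those counted and lies inside that span. With a further step of this class in hand, add 7.6 kcal/mol to the value at B3LYP/def2-SVP, and the result estimates its reaction energy at B3LYP-D3(BJ)/def2-SVP, usually to within 2.5 kcal/mol, that span's farthest reach from its median; it is the shift's spread that the margin measures: how near either level comes to the true value is another matter. For this step the rule yields 4.1 kcal/mol plus 7.6 kcal/mol, that is 11.7 kcal/mol; at B3LYP-D3(BJ)/def2-SVP the calculation gives 10.6 kcal/mol; 1.1 kcal/mol apart, inside the margin.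

How often such an estimate holds was counted on some computed cases of the class; for further cases it may hold less often.

The def2-SVP basis is too small for the bonds of oxidised sulfur. This step's reaction energy is better taken from ωB97M-V/def2-TZVP, which on the same geometries gives +18.8 kcal/mol.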